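Student: If a paper quotes a barrier for this cycloaddition, how high is it, and what does each level of theory give?

Tutor: Start with the drawn structures. The diene is `Cl[C:1]1=[CH:4][CH:5]=[CH:7]C1`, a five-membered ring whose conjugated carbons run C1, C4, C5, C7. C1 carries a chlorine; C7 carries a hydrogen; a methylene group links C1 and C7. The other molecule is `O=C1C=CC(=O)[CH:8]=[C:2]1Cl`, a six-membered ring with two carbonyl groups. Its reacting double bond is C8-C2. C2 carries a chlorine, C8 a hydrogen, and each of them sits next to a carbonyl carbon. The second double bond of this ring has no chlorine and takes no part.

Now the bonds. C1-C8 forms and C7-C2 forms, giving `O=C1C=CC(=O)[C@@H:8]2[C@@:1]3(Cl)C[C@H:7]([CH:5]=[CH:4]3)[C@:2]12Cl`. In the drawn product C1-C4 drops to a single bond, C5-C7 drops to a single bond, and C8-C2 drops to a single bond. C4-C5 rises to a double bond. The chlorine-bearing C1 is joined to the hydrogen-bearing C8, and the hydrogen-bearing C7 to the chlorine-bearing C2. At the saddle point the reacting atoms form a ring of six atoms, and its shape is endo.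

How high is the climb to that saddle point? A convention comes before any energy: the level is B3LYP-D3(BJ)/def2-SVP in the gas phase and the energies are given in electronic energy, unless something else is named; a barrier is counted from the separated molecules. The saddle point and the minima on both sides were optimised there, and every other level is a single point on those structures. The geometry's own level yields a 5.4 kcal/mol barrier in electronic energy above the separated molecules at B3LYP-D3(BJ)/def2-SVP in the gas phase. For the whole step it has a reaction energy of -23.9 kcal/mol in electronic energy between the separate, relaxed molecules of the two sides at B3LYP-D3(BJ)/def2-SVP in the gas phase.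

What does the same basis set with another functional give? The answer is a 2.0 kcal/mol barrier in electronic energy above the separated molecules at PBE0-D3(BJ)/def2-SVP//B3LYP-D3(BJ)/def2-SVP in the gas phase. Against the geometry's own level, going from B3LYP-D3(BJ)/def2-SVP to PBE0-D3(BJ)/def2-SVP//B3LYP-D3(BJ)/def2-SVP, in electronic energy in the gas phase, lowers the barrier, counted from the separated molecules, by 3.4 kcal/mol. Its value for the step is a reaction energy of -33.1 kcal/mol in electronic energy between the separate, relaxed molecules of the two sides at PBE0-D3(BJ)/def2-SVP//B3LYP-D3(BJ)/def2-SVP in the gas phase.

Next, the original functional with the other basis set. Here the calculation finds a 10.8 kcal/mol barrier in electronic energy above the separated molecules at B3LYP-D3(BJ)/def2-TZVP//B3LYP-D3(BJ)/def2-SVP in the gas phase. In terms of the shift, going from B3LYP-D3(BJ)/def2-SVP to B3LYP-D3(BJ)/def2-TZVP//B3LYP-D3(BJ)/def2-SVP, in electronic energy in the gas phase, raises the barrier, counted from the separated molecules, by 5.4 kcal/mol. Alongside it stands a reaction energy of -16.0 kcal/mol in electronic energy between the separate, relaxed molecules of the two sides at B3LYP-D3(BJ)/def2-TZVP//B3LYP-D3(BJ)/def2-SVP in the gas phase.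

One level remains. It returns a 15.1 kcal/mol barrier in electronic energy above the separated molecules at ωB97X-D/def2-TZVP//B3LYP-D3(BJ)/def2-SVP in the gas phase, with a reaction energy of -22.6 kcal/mol in electronic energy between the separate, relaxed molecules of the two sides at ωB97X-D/def2-TZVP//B3LYP-D3(BJ)/def2-SVP in the gas phase. As for its shift, going from B3LYP-D3(BJ)/def2-SVP to ωB97X-D/def2-TZVP//B3LYP-D3(BJ)/def2-SVP, in electronic energy in the gas phase, raises the barrier, counted from the separated molecules, by 9.7 kcal/mol.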